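How far has each of the four bonds that form or break come at the saddle point of this step, and what does the climb cost? Let us put the whole thing on the board: `C[C:9](N)=[O:6].C[CH2:5][CH:8](C)[NH2:3]>>[H]/[N:3]=[CH:8]/C.C[C:9](N)([OH:6])[CH2:5]C`.

We read the structures before anything else. The amine `C[CH2:5][CH:8](C)[NH2:3]` carries N3 on C8, and C8 also holds a methyl group and the ethyl group whose methylene carbon is C5. The amide `C[C:9](N)=[O:6]` has its carbonyl carbon C9, with a methyl group and an amino group on it, doubly bonded to O6. On the product side we find `[H]/[N:3]=[CH:8]/C` and `C[C:9](N)([OH:6])[CH2:5]C`. Comparing the two sides, C5-C9 forms and H3-O6 forms, while C8-C5 breaks and N3-H3 breaks. C8-N3 rises to a double bond, and C9-O6 drops to a single bond. So an ethyl group and a hydrogen both change partners, from the amine to the carbonyl group, and the reacting atoms N3, H3, O6, C9, C5 and C8 close a ring of six atoms at the transition state.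

What do we want to know about that ring? How long are the four bonds there, which of them has changed by the larger share, and does the saddle point sit nearer one side?

The energies are electronic energies at B3LYP-D3/TZVP in the gas phase, each side as the set optimised it, each molecule on its own: the energies and the saddle point come from the RGD1 data set, which assigned the saddle point to this reaction with a trained classifier and reports no path followed from it at a DFT level. Ours are the bond orders (Wiberg, IAO basis) and the IAO charges, at B3LYP-D3(BJ)/def2-SVP on the set's geometries.

We begin with the distances, and the optimised saddle point has C5-C9 at 2.24 Å and H3-O6 at 1.40 Å and C8-C5 at 2.59 Å and N3-H3 at 1.11 Å at the transition state. Now we ask about the two bonds of C5, the carbon that is handed over. On these: at the transition state, C8-C5 is further along than C5-C9. In shares, C8-C5 has made 77% of its change in bond order at the transition state, and C5-C9 has made 45% of its change in bond order. Next we turn to the hydrogen between N3 and O6. Here N3-H3 has made 32% of its change in bond order, and H3-O6 has made 30% of its change in bond order. Setting the two breaking bonds side by side, the bond order of N3-H3 at the transition state, 0.63, is larger than that of C8-C5, 0.23. What about the two bonds that only change their order? The calculation finds a bond order of 1.58 for C8-N3 at the transition state and a bond order of 1.34 for C9-O6. For the whole ring, on average the four forming and breaking bonds stand at 46% of their change in bond order, and this is a central transition state.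

Only now do we ask about the energies. For the forward direction we have a 78.4 kcal/mol barrier above the separate reactants. Comparing the two sides gives a reaction energy that comes to 23.5 kcal/mol. For the way back, imine and amino alcohol face a reverse barrier above the separate products that comes to 54.8 kcal/mol.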